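Start with the groups on and next to the reacting atoms in this step: `O=[C:3]1[C@@H:9]2[C@@H](c3ccccc3Cl)C[C@@H:1]([CH:4]=[CH:7]2)[O:8]1>>O=[C:3]=[O:8].Clc1ccccc1[C@H]1C[CH:1]=[CH:4][CH:7]=[CH:9]1`. The step drawn here, read from left to right, is a retro-Diels-Alder loss of carbon dioxide from the bicyclic adduct of a 2-pyrone and an alkene. What do you see at the two bridgeheads of the reactant? C9 carries one hydrogen and is bonded to three carbons: the carbonyl carbon C3, the alkene carbon C7, and an unlabelled ring carbon that bears the ortho-chlorophenyl group. C1 also carries one hydrogen; its neighbours are the ring oxygen O8, the alkene carbon C4, and a methylene carbon that links it to the aryl-bearing carbon. And the bridges between C9 and C1? There are three, each of two atoms. C3 and O8 make up the ring ester, C4 and C7 are joined by a double bond and carry one hydrogen each, and the third bridge is the aryl-bearing carbon with the methylene carbon.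

Which bonds change? C9-C3 breaks and C1-O8 breaks. O8-C3 rises to a double bond, and C3 now bears two doubly bonded oxygens in carbon dioxide. What becomes of the rest? C7-C4 drops to a single bond, and C9-C7 and C4-C1 each rise to a double bond. The new molecule is a six-membered carbon ring with two double bonds, in which C1, C4, C7 and C9 are alkene carbons bearing one hydrogen each.

Barriers from the reactant at its lowest located minimum, in electronic energy, in the gas phase, on geometries optimised at B3LYP-D3(BJ)/def2-SVP. From B3LYP-D3(BJ)/def2-SVP to B3LYP-D3(BJ)/def2-TZVP this step's barrier goes from 31.9 kcal/mol to 29.3 kcal/mol: by -2.6 kcal/mol. Among the 244 steps of its class computed alike the median move is -2.4 kcal/mol; between -3.0 kcal/mol and -1.9 kcal/mol lie eight of ten: this step lies inside that span. Add the class's median to a barrier at B3LYP-D3(BJ)/def2-SVP: in eight of ten or more of these steps the sum lay within 0.6 kcal/mol of the barrier at B3LYP-D3(BJ)/def2-TZVP; on a next step of the class allow for as much. Left as it stands, this step's 31.9 kcal/mol at B3LYP-D3(BJ)/def2-SVP lies 2.6 kcal/mol from its barrier at B3LYP-D3(BJ)/def2-TZVP; the class's median added gives a sum of 29.5 kcal/mol, 0.2 kcal/mol away: within the allowance. This step is itself among the 244 steps counted. B3LYP-D3(BJ)/def2-TZVP puts this step's barrier too low: on the same geometries ωB97M-V/def2-TZVP gives 38.7 kcal/mol.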